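In `CO[c:6]1[cH:8][cH:5]o[cH:4]1.C/[N:3]=[CH:1]/C1OCCO1>>CO[C:6]1=[CH:8][C@@H:5]2O[C@H:4]1[C@@H:1](C1OCCO1)[N:3]2C` two bonds have to be made, C4-C1 and C5-N3. C4 and C5 are the two carbons joined to the oxygen of the five-membered ring, and C1 and N3 are the two ends of the carbon-nitrogen double bond. C1-N3 drops to a single bond. In the ring, C4-C6 and C8-C5 each drop to a single bond, and C6-C8 rises to a double bond. The methoxy group stays on C6, the methyl group on N3, and the ring with two oxygens on C1. In the product the former ring oxygen bridges C4 and C5.

The step drawn here, read from left to right, is a hetero-Diels-Alder reaction of a diene with a heterodienophile.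

What does the saddle point of this step look like? Optimised at B3LYP-D3(BJ)/def2-SVP in gas phase, like the minima on both sides, it is exo, and the reacting atoms form a ring of six atoms there.

How high does that saddle point stand above the two molecules, and how far does the number differ from level to level? An energy scale comes in at this point. Unless the sentence names something else, read every energy as electronic energy at B3LYP-D3(BJ)/def2-SVP in the gas phase and every barrier as measured from the separated molecules. For the geometry's own level, the calculation has a barrier that comes to 18.7 kcal/mol in electronic energy above the separated molecules at B3LYP-D3(BJ)/def2-SVP in the gas phase.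

What do the other levels give? They are taken one functional after another, one basis set after another. The list opens with a barrier that comes to 28.1 kcal/mol in electronic energy above the separated molecules at B3LYP/6-31G(d)//B3LYP-D3(BJ)/def2-SVP in the gas phase. Next stands a barrier that comes to 24.2 kcal/mol in electronic energy above the separated molecules at B3LYP-D3(BJ)/def2-TZVP//B3LYP-D3(BJ)/def2-SVP in the gas phase. Under a second functional the result is a barrier that comes to 18.4 kcal/mol in electronic energy above the separated molecules at M06-2X/6-31G(d)//B3LYP-D3(BJ)/def2-SVP in the gas phase. Its companion basis set brings a barrier that comes to 20.5 kcal/mol in electronic energy above the separated molecules at M06-2X/6-311+G(d,p)//B3LYP-D3(BJ)/def2-SVP in the gas phase.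

What lies between the two sides of the arrow? The step comes out with a -9.4 kcal/mol reaction energy in electronic energy between the separate, relaxed molecules of the two sides at B3LYP-D3(BJ)/def2-SVP in the gas phase. In the same order as the barriers, the list opens with a 1.7 kcal/mol reaction energy in electronic energy between the separate, relaxed molecules of the two sides at B3LYP/6-31G(d)//B3LYP-D3(BJ)/def2-SVP in the gas phase. Next stands a -1.4 kcal/mol reaction energy in electronic energy between the separate, relaxed molecules of the two sides at B3LYP-D3(BJ)/def2-TZVP//B3LYP-D3(BJ)/def2-SVP in the gas phase. The second functional brings a -15.4 kcal/mol reaction energy in electronic energy between the separate, relaxed molecules of the two sides at M06-2X/6-31G(d)//B3LYP-D3(BJ)/def2-SVP in the gas phase. Its companion basis set brings a -12.0 kcal/mol reaction energy in electronic energy between the separate, relaxed molecules of the two sides at M06-2X/6-311+G(d,p)//B3LYP-D3(BJ)/def2-SVP in the gas phase.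

How far, then, does each barrier lie from that of the geometry's own level, and in which direction? Opening the list again, set against B3LYP-D3(BJ)/def2-SVP, B3LYP/6-31G(d)//B3LYP-D3(BJ)/def2-SVP raises the barrier, counted from the separated molecules, by 9.4 kcal/mol; both barriers are in electronic energy in the gas phase. Next, set against B3LYP-D3(BJ)/def2-SVP, B3LYP-D3(BJ)/def2-TZVP//B3LYP-D3(BJ)/def2-SVP raises the barrier, counted from the separated molecules, by 5.5 kcal/mol; both barriers are in electronic energy in the gas phase. For the second functional, set against B3LYP-D3(BJ)/def2-SVP, M06-2X/6-31G(d)//B3LYP-D3(BJ)/def2-SVP moves the barrier, counted from the separated molecules, by 0.3 kcal/mol: the two values count as about the same; both barriers are in electronic energy in the gas phase. Finally, set against B3LYP-D3(BJ)/def2-SVP, M06-2X/6-311+G(d,p)//B3LYP-D3(BJ)/def2-SVP raises the barrier, counted from the separated molecules, by 1.8 kcal/mol; both barriers are in electronic energy in the gas phase.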